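`C[C@@H:7]1[CH:8]=[C:6](C(F)(F)F)[CH2:4][C:5]1=[O:3]>>C/[CH:7]=[CH:8]/[C:6](C(F)(F)F)=[CH2:4].[C-:5]#[O+:3]`

`C[C@@H:7]1[CH:8]=[C:6](c2ccc(Br)cc2)[CH2:4][C:5]1=[O:3]>>C/[CH:7]=[CH:8]/[C:6](c1ccc(Br)cc1)=[CH2:4].[C-:5]#[O+:3]`

Each of the two reactions drawn here, read from left to right, is a cheletropic loss of carbon monoxide from a cyclic ketone to a diene.

One group is changed between the two structures: C6 carries a trifluoromethyl group in the trifluoromethyl member and a 4-bromophenyl group in the 4-bromophenyl member. Everything else in the drawings is common to both. Each reactant is a five-membered cyclic ketone with one carbon-carbon double bond in the ring. Walking round the ring from the carbonyl carbon C5, which carries O3: methylene carbon C4, then C6, then C8, joined to C6 by the ring double bond, then C7, a stereocentre with a methyl group, which closes back onto C5. C7-C5 and C4-C5 break, and that opens the ring. C7-C8 rises to a double bond, C6-C4 rises to a double bond, C5-O3 rises to a triple bond, and C8-C6 drops to a single bond. The changed group therefore sits on C6, an atom in neither breaking bond but directly bonded to C4, which loses its bond to C5. Two products leave: carbon monoxide, made of C5 and O3, and an open-chain diene running from the methylene end C4 through C6 and C8 to C7, which keeps its methyl group.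

Every barrier below is computed at B3LYP-D3(BJ)/def2-SVP in the gas phase; either member's barrier starts from the reactant at its lowest located minimum; each structure is optimised at B3LYP-D3(BJ)/def2-SVP, and the harmonic frequencies are computed on it at the same level; no lower barrier is named where the two lie within 1.0 kcal/mol; for the free energies every molecule counts as an ideal gas at 1 atm and 298.15 K.

For the trifluoromethyl member the barrier in electronic energy is 51.5 kcal/mol, for the 4-bromophenyl member it is 52.9 kcal/mol: the trifluoromethyl member has the lower barrier, by 1.4 kcal/mol.

In free energy the barrier is 46.9 kcal/mol for the trifluoromethyl member and 49.8 kcal/mol for the 4-bromophenyl member: the trifluoromethyl member has the lower barrier, by 2.9 kcal/mol.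

The trifluoromethyl member's barrier moves by -4.6 kcal/mol from electronic energy to free energy, the 4-bromophenyl member's by -3.1 kcal/mol: the gap (the 4-bromophenyl member's barrier less the trifluoromethyl member's) goes from +1.4 kcal/mol to +2.9 kcal/mol and so moves by 1.5 kcal/mol.

Taking the counted pairs of the class together, 320 pairs of 264 reactions, the sizes of the moves have these medians: 3.0 kcal/mol for a barrier, 0.3 kcal/mol for a gap; for eight of ten gaps the move is 0.8 kcal/mol or less; the order that is called in electronic energy, in 131 pairs, stands in free energy in 111, is turned round in none and is too close to call in 20; this pair is one of those counted.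

Should a further pair of this class come up, the gap in electronic energy stands for the gap in free energy, give or take 0.8 kcal/mol in eight cases of ten; the barriers themselves move at least twice as far: 3.0 kcal/mol in the median against 0.3 kcal/mol; what is counted is what the change of the kind of energy does to a pair's gap, not the error of the harmonic treatment.

The gap of this pair moves by 1.5 kcal/mol, which lies beyond the 0.8 kcal/mol that covers eight cases of ten; the order of the two holds, with the trifluoromethyl member the lower in electronic energy as in free energy.

How often such an estimate holds was counted on some computed cases of the class; for further cases it may hold less often.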